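Could you walk me through what happens to each bond when this selenide meets this peracid?

Gladly, and we will take it slowly. We begin at the reactant end of the path, with the two partners as drawn: `C[Se:3]c1cccc(C#N)c1.FC(F)(F)[C:7](=[O:5])[O:4][OH:1]>>C[Se@@:3](c1cccc(C#N)c1)=[O:1].FC(F)(F)[C:7]([OH:5])=[O:4]`. As drawn, from left to right, this step is an oxidation of a selenide to the selenoxide by a peracid.

Now read the left side atom by atom. Se3 carries a methyl group and a benzene ring, and that ring bears a cyano group. In the peracid, C7 carries the trifluoromethyl group, a double bond to O5 and a single bond to O4. O4 is joined to O1, and O1 holds H1.

Then read the right side against it. O1 is now bound to Se3 by a double bond, so Se3-O1 forms and O1-O4 breaks. The former H1 is bound to O5, so O1-H1 breaks and H1-O5 forms. That makes two bonds forming and two breaking. At C7, O4-C7 rises to a double bond and C7-O5 drops to a single bond.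

We need two conventions for the walk along the path. For the bond changes, the bond orders are of Wiberg's kind, in the IAO basis. For the energies, unless the sentence names something else, read every energy as electronic energy at B3LYP-D3(BJ)/def2-SVP in the gas phase and every barrier as measured from the complex of the two partners.

The path runs in one stage. Where does the transition state lie? The transition state is reached at 22% of the stretch of the path in which the bonds change. Counted on the bonds themselves, at the transition state the four forming and breaking bonds stand, on average, at 17% of their change in bond order; under 40% counts as early and over 60% as late, so it is early; the per cent of the stretch measures something else, the place on the way.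

Which has come further there, O1-O4 or O1-H1? At the transition state, O1-O4 is further along than O1-H1. And Se3-O1 against O1-H1? At the transition state, Se3-O1 is further along than O1-H1.

How high is that transition state? The calculation finds a barrier that comes to 7.9 kcal/mol in electronic energy above the complex of the two partners at B3LYP-D3(BJ)/def2-SVP in the gas phase. Beside it stands a barrier that comes to 13.4 kcal/mol in electronic energy above the complex of the two partners at ωB97M-V/def2-TZVP//B3LYP-D3(BJ)/def2-SVP in the gas phase.

Now look at O1, Se3, O4 and H1 in turn: 25% of the way along the stretch of the path in which the bonds change, the electronic energy at B3LYP-D3(BJ)/def2-SVP in the gas phase lies 7.8 kcal/mol above the complex of the two partners; Se3-O1 measures 2.40 Å (bond order 0.35), H1-O5 measures 1.86 Å (0.08), O1-H1 measures 0.99 Å (0.77), O1-O4 measures 1.73 Å (0.60).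

Do these bonds change together or one after the other? Along the path O1-O4 changes before O1-H1. Also, along the path Se3-O1 changes before H1-O5. For the two bonds at H1, along the path H1-O5 and O1-H1 change together.

Where do O1-O4 and Se3-O1 reach the middle of their change? O1-O4 is half changed at 35% of the stretch of the path in which the bonds change, and Se3-O1 is half changed at 44% of that stretch.

Look once more at the same atoms, with O5 added: 76% of the way along the stretch of the path in which the bonds change, the electronic energy at B3LYP-D3(BJ)/def2-SVP in the gas phase lies 4.0 kcal/mol below the complex of the two partners; Se3-O1 measures 1.83 Å (bond order 0.89), H1-O5 measures 1.74 Å (0.17), O1-H1 measures 1.04 Å (0.67), O1-O4 measures 2.30 Å (0.09).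

The point at 76% of that stretch is not the path's end: its energy stands 36.4 kcal/mol above the minimum at the product end of the path. In the calculation, the step has a reaction energy of -40.4 kcal/mol in electronic energy between the minima at the two ends of the path at B3LYP-D3(BJ)/def2-SVP in the gas phase.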